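`C[C@]1([N+](=O)[O-])C[C@:4]2(C)[N:3]=[N:5][C@H:2]1[N:1]=[N:7]2>>C[C@]1([N+](=O)[O-])C[C:4](C)=[N:3][N:5]=[CH:2]1.[N:1]#[N:7]`

`CC1(C)C[C@@:4]2(C)[N:3]=[N:5][C@@H:2]1[N:1]=[N:7]2>>CC1(C)C[C:4](C)=[N:3][N:5]=[CH:2]1.[N:1]#[N:7]`

One class holds both reactions shown: taken from left to right as drawn, either one is a retro-Diels-Alder loss of dinitrogen from the bridged adduct of an azine and an alkene or allene.

Both the nitro member and the methyl member have a single bicyclic molecule on the left-hand side, with C4 and C2 as its bridgehead atoms. Three bridges link these two atoms: N3 and N5, drawn with a nitrogen-nitrogen double bond; N1 and N7, drawn in the same way; and two carbon atoms, namely a methylene carbon on C4 and a carbon on C2 that bears no hydrogen. On the right-hand side of each reaction stand two molecules: dinitrogen, made up of N1 and N7, and a six-membered ring of C4, N3, N5, C2 and the two bridge carbons. C4-N7 breaks, and N1-C2 breaks. N7-N1 rises to a triple bond. C4-N3 rises to a double bond, and C2-N5 rises to a double bond. N3-N5 drops to a single bond. The one changed group stands on the bridge carbon bonded to C2: a nitro group in the nitro member, a methyl group in the methyl member, in each case beside a methyl group common to both. On both sides of each reaction, the changed group therefore sits next to C2, an atom whose bonds change, and the methylene carbon separates its carbon from C4.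

Reactants and products keep the structures optimised at B3LYP-D3(BJ)/def2-SVP, at whichever level their energy is computed; what is compared throughout is the electronic reaction energy in the gas phase; one definition serves both members: right-hand side less left-hand side, taken between the separate, relaxed molecules of the two sides; lower means further towards the negative; at 1.0 kcal/mol or less apart, two reaction energies are too close to call.

The nitro member has a reaction energy of -34.3 kcal/mol at B3LYP-D3(BJ)/def2-SVP, the methyl member one of -32.5 kcal/mol: a difference of 1.8 kcal/mol, and the nitro member lies lower.

Taken at ωB97M-V/def2-TZVP, the reaction energy is -37.4 kcal/mol in the nitro member's case and -36.0 kcal/mol in the methyl member's, so that the nitro member lies 1.4 kcal/mol lower.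

Run the methyl member's reaction forwards and the nitro member's backwards, on paper: the energy of that exchange is the methyl member's reaction energy less the nitro member's.

Between B3LYP-D3(BJ)/def2-SVP and ωB97M-V/def2-TZVP the shifts in reaction energy are -3.1 kcal/mol for the nitro member, -3.5 kcal/mol for the methyl member; the difference reads +1.8 kcal/mol at B3LYP-D3(BJ)/def2-SVP and +1.4 kcal/mol at ωB97M-V/def2-TZVP and so changes by 0.4 kcal/mol.

In this class, where 416 pairs of 385 reactions are counted, a reaction energy shifts by 3.1 kcal/mol in the median, a difference by 0.2 kcal/mol (sizes only); eight in ten differences change by 0.5 kcal/mol at most; 191 pairs can be ranked at B3LYP-D3(BJ)/def2-SVP, and at ωB97M-V/def2-TZVP the ranking is unchanged in 168, reversed in none and lost, as too close, in 23; this pair is one of the pairs counted for the class.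

If a pair is a new one of this class, carry the difference at B3LYP-D3(BJ)/def2-SVP over unchanged; eight times out of ten the difference at ωB97M-V/def2-TZVP lies within 0.5 kcal/mol of that; the ranking is kept in 168 of 191 ranked pairs; for a single reaction energy the median shift is 3.1 kcal/mol: at least twice a difference's 0.2 kcal/mol; what is measured is the change of level, not the error of either level.

For this pair the rule is off by 0.4 kcal/mol, a miss within the 0.5 kcal/mol that covers eight pairs in ten; the ranking is the same both times: the nitro member lies lower at B3LYP-D3(BJ)/def2-SVP and at ωB97M-V/def2-TZVP.

How often such an estimate holds was counted on some computed cases of the class; for further cases it may hold less often.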